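`[H]/N=[CH:3]/[C:9](=O)C[C:7](N)=[O:5]`

Start with the ring of four reacting atoms at the saddle point, C3, C7, O5 and C9, and look at the step as drawn: `[H]/N=[CH:3]/[C:9](=O)C[C:7](N)=[O:5]>>[H]/N=[CH:3]/[C:7]1(N)C[C:9](=O)[O:5]1`. The steps of one class all share one pattern of changing bonds between the same elements; in this step a carbon-carbon bond forms, a carbon-oxygen bond forms, a carbon-carbon bond breaks and a carbon-oxygen double bond becomes a single bond; the members are steps that start from one molecule, taken from two public data sets and computed anew. Membership goes by the changing bonds and by which of them share an atom, not by what else the molecule bears; the largest member has 10 non-hydrogen atoms.

What do you have at the start? One open chain. At one end stands an imine group, and its carbon C3 bears one hydrogen and the doubly bonded nitrogen, which carries a hydrogen of its own. C3 is joined to C9, a ketone carbon with its carbonyl oxygen. A methylene group links C9 to C7, and C7 is the carbonyl carbon of a primary amide: it bears an amino group and, by a double bond, O5. Which bonds change, then? You can read them off the two drawings. C7-C3 forms and C9-O5 forms. C9-C3 breaks. C7-O5 drops to a single bond. And what is new in the product? It holds a four-membered lactone ring of C7, O5, C9 and the methylene carbon. C7 now bears the imine carbon C3 and the amino group beside its two ring bonds, and C9, with its carbonyl oxygen, is now an ester carbon bound to O5.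

In this class one molecule passes through the saddle point; level, geometries and harmonic frequencies: B3LYP-D3(BJ)/def2-SVP, gas phase; both barriers count from the minimum at the reactant end of the path. The energy that vibrations keep at absolute zero, the zero-point energy, differs between starting point and saddle point: that difference is added to the electronic barrier. This step's barrier is 94.7 kcal/mol in electronic energy and 91.6 kcal/mol with zero-point energy: a correction of -3.1 kcal/mol. Four in five of 118 counted steps of the class show a correction from -3.8 kcal/mol to -1.5 kcal/mol, median -2.3 kcal/mol; this step's correction lies inside that range. A margin of 1.5 kcal/mol around the electronic barrier less 2.3 kcal/mol took in at least four in five of these steps: keep it for a further step. What the median correction gives here, 92.4 kcal/mol, misses the computed 91.6 kcal/mol by 0.8 kcal/mol: inside the margin.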